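Which groups sit on or next to the reacting atoms in `O=[N+]([O-])c1cccc([C:1]2=[C:9](Cl)[C@H:4]3CC[C@@H:8]2[C:2]3=[O:6])c1>>[O+:6]#[C-:2].O=[N+]([O-])c1cccc([C:1]2=[CH:8]CC[CH:4]=[C:9]2Cl)c1`? C2 is a carbonyl carbon, double-bonded to O6 and single-bonded to C4 and C8. C4 and C8 each carry one hydrogen and a methylene group. C9, bonded to C4, carries a chlorine atom. C1, bonded to C8, carries a phenyl ring with a nitro group in the meta position.

The step drawn here, read from left to right, is a cheletropic loss of carbon monoxide from a cyclic ketone to a diene.

What is each molecule? The reactant `[O:6]=[C:2]1[C@H:8]2CC[C@@H:4]1[C:9](Cl)=[C:1]2c1cccc([N+](=O)[O-])c1` is a bicyclic ketone. C4 and C8 are its bridgehead carbons, and three bridges join them: C2 alone, the two methylene groups, and the pair C9 and C1, which share a double bond. Two molecules stand on the product side. The first, `[C-:2]#[O+:6]`, is carbon monoxide, with a formal negative charge on C2 and a formal positive charge on O6. The second, the diene `O=[N+]([O-])c1cccc(C2=CCCC=C2Cl)c1`, has one six-membered carbon ring, which holds the two methylene groups and bears the chlorine atom and the nitrophenyl group on neighbouring ring carbons.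

Which bonds are gone, and which are new? Two bonds break: C4-C2 and C8-C2. No new bond joins atoms that stood apart in the ketone. C4-C9 rises to a double bond, and C1-C8 rises to a double bond. C9-C1 drops to a single bond. C2-O6 rises to a triple bond.

What changes at C4 and C8 beyond these bonds? Both are drawn as stereocentres in the ketone. In the diene, each is a doubly bonded ring carbon with one hydrogen, and the molecule has no stereocentre.

The energies are electronic, in the gas phase; each reaction energy is taken between the separate, relaxed molecules of the two sides; one set of geometries, optimised at B3LYP-D3(BJ)/def2-SVP, serves both levels. This step's reaction energy reads 9.1 kcal/mol at B3LYP/def2-SVP and 13.3 kcal/mol at B3LYP-D3(BJ)/def2-SVP, a shift of +4.2 kcal/mol. Among the 454 steps counted for this class, the median shift is +3.7 kcal/mol and eight of ten fall between +2.7 kcal/mol and +4.2 kcal/mol; this step, one of those counted, lies at the upper end of that span. For a further step in this class, add 3.7 kcal/mol to the value at B3LYP/def2-SVP, and the result estimates that step's reaction energy at B3LYP-D3(BJ)/def2-SVP, usually to within 1.0 kcal/mol, as far as that span reaches from the median; the margin tells how well the one level can stand in for the other in this class, not how accurate either is. On this step: 9.1 kcal/mol plus 3.7 kcal/mol gives 12.8 kcal/mol, where B3LYP-D3(BJ)/def2-SVP gives 13.3 kcal/mol; the two values lie 0.5 kcal/mol apart, inside the margin.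

How often such an estimate holds was counted on some computed cases of the class; for further cases it may hold less often.

B3LYP-D3(BJ)/def2-SVP puts this step's reaction energy too high: on the same geometries ωB97M-V/def2-TZVP gives +8.8 kcal/mol.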